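Let us begin with the bonds that have to be made and broken in this reaction: `CC(C)C[C:8]#[N+:3][S-:6].CS[CH:9]=[CH2:7]>>CS[C@H:9]1[C:8](CC(C)C)=[N:3][S:6][CH2:7]1`. What must be made? C8-C9 forms, and S6-C7 forms. What must be broken? No bond breaks outright: C8-N3 drops to a double bond, and C9-C7 drops to a single bond.

Now read the left side atom by atom. You have a chain of three atoms, C8, N3 and S6. C8 carries the isobutyl group and a triple bond to N3, N3 bears a formal positive charge, and S6 bears a formal negative charge. The other molecule is a vinyl sulfide: C9 carries the methylthio group and one hydrogen, and C7 is the methylene end.

Which end goes to which? The drawn product tells you: C9, the carbon with the methylthio group, is bonded to C8, and the methylene carbon C7 is bonded to S6. The chain supplies three ring atoms and the vinyl unit supplies two, so a ring of five closes, running C9, C8, N3, S6, C7.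

What becomes of the formal charges? The product has none: N3 has its double bond to C8 and its single bond to S6, and S6 is a neutral ring sulfur between N3 and C7. The nitrogen-sulfur bond stays in place, as do the isobutyl group on C8 and the methylthio group on C9. C9 now carries four different groups, namely hydrogen, the methylthio sulfur, C8 and C7, and the product is drawn with a defined configuration there. Both new bonds belong to the same step.

How high is the barrier on the way to that ring?

Energies are electronic, at B3LYP-D3(BJ)/def2-SVP; the barrier is counted from the complex of the two partners; each number in a solvent rests on single points at the gas-phase geometries and is set against the gas phase; 0.5 kcal/mol or less counts as about the same. The calculation finds a barrier of 14.7 kcal/mol in the gas phase. With the conductor-like model, acetonitrile raises the barrier by 1.6 kcal/mol; toluene raises it by 0.8 kcal/mol. With SMD, acetonitrile raises the barrier by 1.5 kcal/mol; toluene raises it by 0.9 kcal/mol. Which of the two continuum models is used, the conductor-like one or SMD, moves the barrier by no more than 0.5 kcal/mol for either solvent. By charge is meant the IAO charge. The labelled atoms are C8, N3 and S6 of the chain and C9 and C7 of the vinyl unit; C8-C9 and S6-C7 form there, C8-N3 drops to a double bond and C9-C7 drops to a single bond. Signs aside, the labelled atoms bear about as much charge at the transition state as at the reactant end of the path. Of every 100 steps computed alike whose labelled atoms bear about as much charge, signs aside, at the transition state, acetonitrile in the conductor-like model lowers the barrier in 48, leaves it about the same in 35 and raises it in 17: this step is one of the 17 with the higher barrier; in SMD acetonitrile raises this step's barrier.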